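`CC(C)(C)[CH2:4][C:2][O:8]C`

We have two bonds to deal with on this board: H4-C2 has to form and H4-C4 has to break, and we write the step out in full and read it from left to right as `CC(C)(C)[CH2:4][C:2][O:8]C>>CC(C)(C)/[CH:4]=[CH:2]/[O:8]C`. As drawn, from left to right, this step is a 1,2-shift of hydrogen in a singlet carbene.

Let us go through the left side atom by atom. C2 is bonded to C4 and to O8 and to nothing else, and it bears no hydrogen as drawn. O8 carries the methyl group, which completes the methoxy group on C2. C4 carries the tert-butyl group, H4 and a second hydrogen.

Now the right side. C4 keeps its second hydrogen and the tert-butyl group, C2 keeps O8 and gains H4, and C4-C2 rises to a double bond. The tert-butyl group and the methyl group on O8 are drawn alike on both sides of the arrow. Nothing enters and nothing leaves, so reactant and product are isomers, and the one atom that changes partner is H4.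

That is all the drawing can tell us, and the rest has to come from the calculation. We need a common footing for the numbers: the level is B3LYP-D3(BJ)/def2-SVP in the gas phase, the energies are given in electronic energy and a barrier is counted from the minimum at the reactant end of the path, unless something else is named. As for the language of bonds, by bond order is meant the Wiberg bond order in the IAO basis.

With that in place, we follow the path from the reactant end toward the product end. Our eyes stay on H4, and the two bonds to watch are H4-C2 and H4-C4. 27% into the stretch of the path in which the bonds change, the electronic energy at B3LYP-D3(BJ)/def2-SVP in the gas phase stands at 12.1 kcal/mol above the minimum at the reactant end of the path; H4-C2 is 1.59 Å long (bond order 0.16), H4-C4 is 1.16 Å long (0.75).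

Where does the transition state lie? The transition state lies at 57% of the stretch of the path in which the bonds change. How far along in bond order does it stand? At the transition state the two forming and breaking bonds stand, on average, at 51% of their change in bond order; under 40% counts as early and over 60% as late, so it is central; the per cent of the stretch measures something else, the place on the way. Along the path the bonds change in one stage. How high is this saddle point? The climb comes out as a barrier of 21.5 kcal/mol above the minimum at the reactant end of the path, in electronic energy at B3LYP-D3(BJ)/def2-SVP in the gas phase. Beside it stands a barrier of 22.3 kcal/mol above the minimum at the reactant end of the path, in electronic energy at ωB97M-V/def2-TZVP//B3LYP-D3(BJ)/def2-SVP in the gas phase.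

Now we return to H4-C2 and H4-C4 on the other side of the saddle point. 75% into the stretch of the path in which the bonds change, the electronic energy at B3LYP-D3(BJ)/def2-SVP in the gas phase stands at 14.2 kcal/mol above the minimum at the reactant end of the path; H4-C2 is 1.21 Å long (bond order 0.72), H4-C4 is 1.54 Å long (0.20). The point at 75% of that stretch is not the path's end: its energy stands 63.7 kcal/mol above the minimum at the product end of the path. For the step as a whole, the calculation gives a -49.5 kcal/mol reaction energy between the minima at the two ends of the path, in electronic energy at B3LYP-D3(BJ)/def2-SVP in the gas phase.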